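Two bonds have to be made in `CC[C:3]1=[CH:6][CH:2]=[CH:8]C1.C[N:1]=[CH2:5]>>CC[C@:3]12C[C@H:8]([CH:2]=[CH:6]1)[CH2:5][N:1]2C`, C8-C5 and C3-N1, and none has to be broken outright. The step drawn here, read from left to right, is a hetero-Diels-Alder reaction of a diene with a heterodienophile. The diene `CC[C:3]1=[CH:6][CH:2]=[CH:8]C1` is a five-membered carbon ring with an ethyl group on C3. Its double bonds lie between C3 and C6 and between C2 and C8, and C2-C6 is the single bond that links them. An unlabelled ring methylene joins C3 to C8, and C8 carries one hydrogen. The heterodienophile `[CH2:5]=[N:1]C` is a small imine: C5 is a methylene end, double-bonded to N1, and N1 carries a methyl group. On the product side, C5-N1 drops to a single bond. C6-C3 and C8-C2 each drop to a single bond, and C2-C6 rises to a double bond. The product `CC[C@:3]12[CH:6]=[CH:2][C@H:8]([CH2:5][N:1]1C)C2` is a bicyclic amine. Its six-membered ring runs through N1, C3, C6, C2, C8 and C5, and the old ring methylene is now a one-carbon bridge between C3 and C8. C3 is bonded to N1, C6, the bridge and the ethyl group, with no hydrogen on it. C8 is bonded to C5, C2, the bridge and its hydrogen. The drawing gives C3 and C8 as stereocentres. The energies are electronic, in the gas phase; only the level of the energy changes: the geometries are those of B3LYP-D3(BJ)/def2-SVP; a reaction energy is the difference between the separate, relaxed molecules of the two sides. The reaction energy of this step is -10.4 kcal/mol at B3LYP/def2-SVP, -19.4 kcal/mol at B3LYP-D3(BJ)/def2-SVP; the shift is -9.0 kcal/mol. In this class, with 648 steps counted, shifts run from -8.3 kcal/mol to -5.1 kcal/mol in eight cases of ten, with a median of -6.7 kcal/mol; this step, one of those counted, lies under that span. For a further step of this class, its reaction energy at B3LYP/def2-SVP less 6.7 kcal/mol stands for the one at B3LYP-D3(BJ)/def2-SVP, allowing 1.6 kcal/mol, that span's farthest reach from its median; such a margin covers the move from one level to the other and says nothing of the error left at the second. Worked on this step, -10.4 kcal/mol less 6.7 kcal/mol makes -17.1 kcal/mol; at B3LYP-D3(BJ)/def2-SVP the calculation gives -19.4 kcal/mol, a gap of 2.3 kcal/mol, outside the margin.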